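Note to self, start with the drawing: `N#CC[N:4]=[N+:8]=[N-:5].C[C:9]#[C:2]c1ccc(Cl)cc1>>C[c:9]1[n:5][n:8][n:4](CC#N)[c:2]1-c1ccc(Cl)cc1`. In `N#CC[N:4]=[N+:8]=[N-:5]` the cyanomethyl group sits on N4, with N8 in the middle of the azide chain and N5 at its terminal end. In `C[C:9]#[C:2]c1ccc(Cl)cc1` the chlorophenyl ring sits on C2 and the methyl group sits on C9. N4-C2 forms and N5-C9 forms. The product holds a five-membered ring of N4, N8, N5, C9 and C2, where N4 keeps the cyanomethyl group and neighbours C2 with its chlorophenyl ring.

The step drawn here, read from left to right, is a 1,3-dipolar cycloaddition of an azide to an alkyne.

What should the climb cost? The forecaster reasoned that both partners must bend away from linearity on the way up. It judged that distortion to be costly. It expected an internal alkyne to demand more than a terminal one. The forecaster thought the cyano group would lower the electron density of the azide only mildly, and it judged the alkyne electronically neutral. For the far end of the step, the forecaster reasoned that an aromatic ring and sigma bonds in place of pi bonds should make the reaction strongly exothermic. Conjugation of the new ring with the chlorophenyl group should add a little more.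

Now the calculation. From here on, unless something else is named, barriers are counted from the separated molecules and given in electronic energy, in the gas phase, at ωB97M-V/def2-TZVP//B3LYP-D3(BJ)/def2-SVP. How high is the climb?

One set of structures, the saddle point and the minima on both sides as optimised at B3LYP-D3(BJ)/def2-SVP, gives a barrier in electronic energy above the separated molecules in the gas phase of 12.9 kcal/mol at B3LYP-D3(BJ)/def2-SVP, 11.5 kcal/mol at B3LYP-D3(BJ)/6-31G(d), 17.2 kcal/mol at M06-2X/6-31G(d) and 18.5 kcal/mol at ωB97M-V/def2-TZVP. The blind forecast of 24.0 kcal/mol for the barrier in electronic energy above the separated molecules at ωB97M-V/def2-TZVP//B3LYP-D3(BJ)/def2-SVP in the gas phase proved 5.5 kcal/mol too high. Taking one step away from the geometry's own level, from B3LYP-D3(BJ)/def2-SVP to B3LYP-D3(BJ)/6-31G(d)//B3LYP-D3(BJ)/def2-SVP the barrier, counted from the separated molecules, falls by 1.4 kcal/mol; both barriers are in electronic energy in the gas phase. Taking the other step, from B3LYP-D3(BJ)/def2-SVP to M06-2X/6-31G(d)//B3LYP-D3(BJ)/def2-SVP the barrier, counted from the separated molecules, rises by 4.3 kcal/mol; both barriers are in electronic energy in the gas phase.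

Now where the step leads. The step ends on a reaction energy of -72.2 kcal/mol between the separate, relaxed molecules of the two sides, in electronic energy at ωB97M-V/def2-TZVP//B3LYP-D3(BJ)/def2-SVP in the gas phase. The blind forecast of -60.0 kcal/mol for the reaction energy in electronic energy between the separate, relaxed molecules of the two sides at ωB97M-V/def2-TZVP//B3LYP-D3(BJ)/def2-SVP in the gas phase proved 12.2 kcal/mol too high. The path shows a reaction energy of -65.5 kcal/mol between the minima at the two ends of the path, in electronic energy at ωB97M-V/def2-TZVP//B3LYP-D3(BJ)/def2-SVP in the gas phase. The same path also shows a reaction energy of -63.2 kcal/mol between the minima at the two ends of the path, in electronic energy at B3LYP-D3(BJ)/def2-SVP in the gas phase.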